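On the left of `COc1cccc([C@:9]2(C(F)(F)F)[CH2:5][C:1](=O)[O:4]2)c1>>COc1cccc([C:9](C(F)(F)F)=[CH2:5])c1.O=[C:1]=[O:4]`, C9 bears a trifluoromethyl group and an aryl ring, and that aryl ring carries a methoxy group meta to C9. As drawn, from left to right, this step is a loss of carbon dioxide from a beta-lactone ([2+2] cycloreversion to an alkene). The reactant `COc1cccc([C@:9]2(C(F)(F)F)[CH2:5][C:1](=O)[O:4]2)c1` is one molecule with a four-membered ring that holds three carbon atoms and one oxygen atom. C9 is bonded to C5 and O4 inside the ring and to the trifluoromethyl carbon and the aryl ring outside it, and it is drawn as a stereocentre. C5 is a methylene carbon with two hydrogens, and it links C9 to C1. C1 is the carbonyl carbon of the lactone: it bears a doubly bonded oxygen outside the ring and is joined to O4 inside it. O4 is the ring oxygen, bonded to C1 and C9. The trifluoromethyl group, the aryl ring and the methoxy group stay attached as drawn, and none of their bonds changes. The two hydrogens on C5 likewise stay on that carbon. Two bonds break, C5-C1 and C9-O4, and these two share no atom. No bond forms between atoms that were apart in the reactant. C5-C9 rises to a double bond, and O4-C1 rises to a double bond. The ring is gone and two molecules stand in its place: `[CH2:5]=[C:9](c1cccc(OC)c1)C(F)(F)F`, whose new double bond joins C9, with its trifluoromethyl group and aryl ring, to C5 as a terminal methylene, and `O=[C:1]=[O:4]`, in which C1 carries two double bonds, one of them the new one to O4. Gas phase, electronic energies, barriers from the reactant at its lowest located minimum; the geometries come from B3LYP-D3(BJ)/def2-SVP. This step's barrier is 37.4 kcal/mol at B3LYP-D3(BJ)/def2-SVP and 34.2 kcal/mol at B3LYP-D3(BJ)/def2-TZVP: it moves by -3.2 kcal/mol. In its class, 166 steps computed alike, the same change comes to -3.1 kcal/mol in the median and to between -3.9 kcal/mol and -2.3 kcal/mol in eight of ten: this step lies inside that span. The barrier at B3LYP-D3(BJ)/def2-SVP with the class's median added came within 0.8 kcal/mol of the barrier at B3LYP-D3(BJ)/def2-TZVP in eight of ten or more of these steps: allow for as much on a next step of the class. This step's own sum, 34.3 kcal/mol, misses its barrier at B3LYP-D3(BJ)/def2-TZVP by 0.1 kcal/mol: within the allowance. B3LYP-D3(BJ)/def2-TZVP puts this step's barrier too low: on the same geometries ωB97M-V/def2-TZVP gives 45.9 kcal/mol.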